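The forecaster thought first of how these two molecules would meet. They are drawn as `C/[N+:6]([CH2-:4])=[CH:7]/C.N#CC[CH:3]=[CH2:8]>>C[N:6]1[CH2:4][CH2:8][C@H:3](CC#N)[C@H:7]1C`.

As drawn, from left to right, this step is a 1,3-dipolar cycloaddition of an azomethine ylide to an alkene.

Partner A is `[CH2-:4]/[N+:6](C)=[CH:7]\C`, which bears C4, N6 and C7, and partner B is `[CH2:8]=[CH:3]CC#N`, which bears C3 and C8. Two bonds form, C7-C3 and C4-C8, and a ring of five atoms closes around N6.

What should govern the height of the barrier? The forecaster reasoned that partner A carried no stabilizing acceptor on either carbon end and would lie high in energy. It reasoned that the cyano group of partner B stood one methylene away from the double bond and could not conjugate with it. The filled ylide orbital should then donate into the empty alkene orbital, and that interaction should control the barrier.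

Where on the path should the saddle point lie? The forecaster concluded that a high-lying ylide would need its bonds formed only partly, so the transition state should be early.

What about the two new bonds? They should be unequal. The forecaster expected C4-C8 to be the shorter bond because neither of its carbons would carry a substituent. The forecaster expected C7-C3 to be the longer bond because C7 would bring its methyl group and C3 its cyanomethyl group.

The energies settle the first question. Here the level is ωB97M-V/def2-TZVP//B3LYP-D3(BJ)/def2-SVP in the gas phase, energies are told in electronic energy and a barrier is measured from the separated molecules, save where something else is named. Between the two ends of the step, the calculation places a reaction energy of -73.5 kcal/mol at ωB97M-V/def2-TZVP//B3LYP-D3(BJ)/def2-SVP in the gas phase, in electronic energy, between the separate, relaxed molecules of the two sides. The climb to the saddle point from the bound pair comes to a barrier of 4.4 kcal/mol at ωB97M-V/def2-TZVP//B3LYP-D3(BJ)/def2-SVP in the gas phase, in electronic energy, above the complex of the two partners. Counted from the separated molecules, the same saddle point gives a barrier of -1.6 kcal/mol at ωB97M-V/def2-TZVP//B3LYP-D3(BJ)/def2-SVP in the gas phase, in electronic energy, above the separated molecules. The blind forecast of 14.0 kcal/mol for the barrier in electronic energy above the separated molecules at ωB97M-V/def2-TZVP//B3LYP-D3(BJ)/def2-SVP in the gas phase was 15.6 kcal/mol too high.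

The separated molecules first bind to a complex that lies 6.0 kcal/mol below them; the saddle point lies above that complex and below the separated molecules: hence the minus sign.

What does reaching that saddle point cost each partner? Bending partner A into its shape there takes an electronic distortion energy of partner A of 7.6 kcal/mol at B3LYP-D3(BJ)/def2-SVP in the gas phase. Partner B requires an electronic distortion energy of partner B of 6.6 kcal/mol at B3LYP-D3(BJ)/def2-SVP in the gas phase. Set against these stands an electronic interaction energy of -19.2 kcal/mol between the two distorted partners at the transition state at B3LYP-D3(BJ)/def2-SVP in the gas phase.

What does the structure look like? The saddle point has a single imaginary frequency of 297i cm-1, and the path has a single stage. One of the new bonds appears in the optimised structure as C4-C8 at 2.44 Å at the transition state. The forecast of 2.25 Å for C4-C8 was 0.19 Å too short. The other appears as C7-C3 at 2.46 Å. The forecast of 2.45 Å for C7-C3 was 0.01 Å too short, which counts as a hit. C7-C3 at the transition state, 2.46 Å, and C4-C8, 2.44 Å, are about the same. In the finished ring, the calculation has C4-C8 at 1.53 Å at the product end of the path, and beside it C7-C3 at 1.55 Å. The motion across the saddle point involves both bonds: of the stretching of the two forming bonds in the imaginary mode, C4-C8 makes up 56%.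

How far has the change gone at the saddle point? Charges are IAO charges and bond orders are Wiberg bond orders in the IAO basis, at B3LYP-D3(BJ)/def2-SVP. Charge has moved between the partners: partner A has given up 0.19 e of charge at the transition state, and partner B has taken up 0.19 e of charge at the transition state. The new bonds show a C7-C3 bond order of 0.26 at the transition state and a C4-C8 bond order of 0.30. Within the old framework, the structure has a C7-N6 bond order of 1.32, a C4-N6 bond order of 1.31 and a C3-C8 bond order of 1.64.

The last question is the place of the saddle point on the path. C4-C8 stands at 25% of its change in bond order, and C7-C3 stands at 23% of its change in bond order. As for the pair, at the transition state, C4-C8 and C7-C3 are about equally far along. On average the two forming bonds stand at 24% of their change in bond order at the transition state. The blind forecast that the transition state would be early holds: the transition state is early.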